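In `FC(F)(F)C1CC[C:2](=[O+:8][O-:4])CC1>>FC(F)(F)C1CC[C:2]2(CC1)[O:4][O:8]2`, the left-hand structure is a six-membered carbocycle with substituents on two opposite ring carbons: a trifluoromethyl group on one and, on the other, C2, an exocyclic chain of two oxygen atoms. The step drawn here, read from left to right, is a closure of a carbonyl oxide to a dioxirane.

On the reactant side, C2 is drawn with a double bond to O8, and O4 is the terminal atom of the chain, bonded to O8 alone. The formal charges lie on these two oxygen atoms, plus on O8 and minus on O4, in a molecule that is neutral overall. No hydrogen stands on C2, O8 or O4. The trifluoromethyl group lies three ring bonds from C2.

The product is a spiro compound, in which a three-membered ring of one carbon and two oxygen atoms shares its carbon with the six-membered ring. C2 is that shared atom. C2-O4 forms as the one new bond, and it gives O4 a second bond. C2-O8 drops to a single bond. The drawing shows no bond lost outright, and the product carries no formal charges. Reactant and product are isomers, one molecule on each side of the arrow.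

In this class one molecule becomes another; both reaction energies are differences between the reactant and the product, each at its lowest located minimum, product side less reactant side; a single level serves throughout, B3LYP-D3(BJ)/def2-SVP in the gas phase, for geometries and harmonic frequencies too; free energies are for ideal gases at 298.15 K, each species at 1 atm; the entropy term of a correction is minus that temperature times the change of entropy, so a loss of entropy gives it a plus sign. In electronic energy the reaction energy is -21.5 kcal/mol, in free energy -20.1 kcal/mol: this step's correction comes to +1.4 kcal/mol. The entropy term alone comes to +1.0 kcal/mol: as many molecules leave as entered, and what changes is mostly vibration; what is left of the correction, +0.4 kcal/mol, is zero-point energy and thermal enthalpy. Over 17,607 computed steps of every class in which one molecule becomes another (up to 26 non-hydrogen atoms), the median of the corrections is +0.1 kcal/mol and four in five fall between -1.6 kcal/mol and +3.1 kcal/mol; so the rule by the count of molecules reads, for a step of no known class: its electronic reaction energy unchanged, with 3.0 kcal/mol as the margin. Within the class, over 32 counted steps, the correction has its median at +1.1 kcal/mol; +0.3 kcal/mol to +1.6 kcal/mol holds four of five; this step's own correction lies inside that range. The reaction energy in free energy of a further step of this class is estimated as its electronic reaction energy plus 1.1 kcal/mol, the margin being 0.8 kcal/mol, the greatest distance from the median inside that range; at least four in five of the counted steps lie within it; what the margin covers is the correction's spread, not the error of a reaction energy; a class whose margin is over half of its median (0.8 kcal/mol on 1.1 kcal/mol) settles the correction's sign in four cases of five and leaves its size between +0.3 kcal/mol and +1.6 kcal/mol: the sign carries over, the amount does not. Here the rule by the count of molecules leaves -21.5 kcal/mol as it stands, and the calculation gives -20.1 kcal/mol: a gap of 1.4 kcal/mol, inside that rule's margin of 3.0 kcal/mol. The class's rule yields -21.5 kcal/mol plus 1.1 kcal/mol, that is -20.4 kcal/mol, and leaves 0.3 kcal/mol to the computed -20.1 kcal/mol: inside the class's margin of 0.8 kcal/mol; here the class's rule comes nearer.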